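At the reactant end of the path no bond has started to change, and the step as drawn runs `C[C:3](=O)[O:7]/[C:2](C)=[CH:1]\[C:8](C1CCC1)=[O:5]>>C[C:3](=O)[O:5]/[C:8](C1CCC1)=[CH:1]\[C:2](C)=[O:7]`. The step drawn here, read from left to right, is a 1,5-shift of an acyl group between the two oxygens of an enol ester of a 1,3-dicarbonyl compound.

In the reactant the reacting atoms form an open chain: O5, C8, C1, C2, O7, C3. O5 is the oxygen of a ketone carbonyl and is doubly bonded to C8. C8 is singly bonded to C1, which carries one hydrogen and is doubly bonded to C2. C2 bears a methyl group and O7, and O7 is singly bonded to C3. C3 is the carbonyl carbon of an acetyl group: besides O7, it bears a doubly bonded oxygen that carries no label, and a methyl group. Besides O5 and C1, C8 bears a cyclobutyl group, attached through one of its ring carbons. That group is a ring of four carbon atoms, and it is drawn unchanged on both sides of the reaction, as are the two methyl groups. As drawn, O7 and C8 stand on the same side of the C1-C2 double bond.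

Six bonds change between the two ends of the path. One bond forms and one breaks, and the other four change in order. O5-C3 forms, joining the ketone oxygen to the acetyl carbon. O7-C3 breaks, releasing the acetyl group from the oxygen on C2. C8-C1 rises to a double bond, and C2-O7 rises to a double bond. O5-C8 drops to a single bond, and C1-C2 drops to a single bond.

In the product the acetyl group stands on O5, and O5 is singly bonded to C8, which still bears the cyclobutyl group. C1 still carries its hydrogen and is now doubly bonded to C8. C2, with its methyl group, has become a ketone carbon, doubly bonded to O7. As drawn, O5 and C2 stand on the same side of the C8-C1 double bond. Both ends are thus enol esters of the same skeleton. They differ in the group on the carbon that holds the ester oxygen: a methyl group on C2 in the reactant, a cyclobutyl group on C8 in the product.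

Energies are electronic, at B3LYP-D3(BJ)/def2-SVP in the gas phase, counted from the minimum at the reactant end of the path; how far a bond has come means the share made of its change in Wiberg bond order between the path's two ends. The barrier comes to 12.1 kcal/mol, the reaction energy to -0.1 kcal/mol. The saddle point in numbers: O5-C3 1.74 Å (bond order 0.48) and O7-C3 1.74 Å (bond order 0.48). 50%: so far, on the mean, the two forming and breaking bonds have come at the saddle point; over 73 steps of the class, computed alike, the median is 50%, and the middle eight tenths run from 49% to 51%: this step lies at that median. Halved at the median of their reaction energies, +0.3 kcal/mol, these steps show a median of 50% at the saddle points of the half with the lower reaction energies and of 51% in the other half: in this class the two halves do not part clearly; this step is of the half with the lower reaction energies. Over 87 classes computed alike the classes' saddle points lie at a median of 27% in the most downhill third of the classes, by their median reaction energies (-107.9 kcal/mol to -31.5 kcal/mol), of 39% in the middle third and of 51% in the third at the uphill end (-9.5 kcal/mol to +39.7 kcal/mol); this step's class, at +0.3 kcal/mol, stands in the last third; for related steps textbooks know this direction, the more downhill the earlier the saddle point, as the Hammond postulate.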